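Which of the two orientations in the cycloaddition of `[CH2-][N+]#CC` with `C#COCC` has the lower barrier, and what do the two transition states look like?

Start with the structures as drawn. In `C[C:4]#[N+:8][CH2-:3]` the reacting part is the chain C3, N8, C4. C3 is a methylene end with a formal negative charge, N8 carries a formal positive charge, and C4 bears the methyl group and stands in a triple bond to N8. In `CCO[C:6]#[CH:9]` the reacting part is the triple bond between C6 and C9. C6 bears the ethoxy group through its oxygen, and C9 bears one hydrogen.

Both ends of the chain must bond to the two carbons of the triple bond, and two bonds form on either path. The fork lies in which end meets which carbon. On the substituted carbon at unsubstituted carbon path, `C[C:4]#[N+:8][CH2-:3].CCO[C:6]#[CH:9]>>CCO[C:6]1=[CH:9][C:4](C)=[N:8][CH2:3]1`, C4-C9 forms and C3-C6 forms, giving `CCOC1=CC(C)=NC1`. On the substituted carbon at substituted carbon path, `C[C:4]#[N+:8][CH2-:3].CCO[C:6]#[CH:9]>>CCO[C:6]1=[CH:9][CH2:3][N:8]=[C:4]1C`, C4-C6 forms and C3-C9 forms, giving `CCO[C:6]1=[CH:9][CH2:3][N:8]=[C:4]1C`. Each product holds a ring of five atoms. In the product of the former path C9 stands between C4 and C6, and in that of the latter C4 and C6 are bonded directly.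

From the structures alone, one would expect polarisation and the two substituents to decide the choice. The forecaster reasoned that C3 would act as the nucleophilic end of the chain and C4 as its electrophilic end, which is probably mistaken, as the nucleophilic end of a simple nitrile ylide is usually the nitrile carbon, here C4. The forecaster reasoned that the oxygen would donate into the triple bond and make C9 the electron-rich carbon. C6 would then be the site for a nucleophile to attack. From its premise about the ends of the chain, the forecaster argued that the charge patterns of the two partners would be complementary when C3 bonded to C6 and C4 bonded to C9. The forecaster thought that the methyl and ethoxy groups would encumber C4 and C6, and that the other path would bring these two ends into contact. The forecaster expected that the substituted carbon at unsubstituted carbon path would have the lower barrier. It guessed a definite size for the gap as well.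

The setting, unless another is named: electronic energy, ωB97M-V/def2-TZVP//B3LYP-D3(BJ)/def2-SVP, the gas phase, with a barrier measured from the separated molecules. The blind forecast that the substituted carbon at unsubstituted carbon path would have the lower barrier does not hold: the barrier in electronic energy above the separated molecules at ωB97M-V/def2-TZVP//B3LYP-D3(BJ)/def2-SVP in the gas phase on the substituted carbon at substituted carbon path, 7.1 kcal/mol, is lower than that on the substituted carbon at unsubstituted carbon path, 8.2 kcal/mol. On the size of the gap, the blind forecast of 3.5 kcal/mol for the gap by which the substituted carbon at unsubstituted carbon path would lie below the other, both barriers taken in electronic energy above the separated molecules at ωB97M-V/def2-TZVP//B3LYP-D3(BJ)/def2-SVP in the gas phase, came out 4.6 kcal/mol too large.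

Now the geometries of the two saddle points. In the optimised structure, C4-C9 at the transition state of the substituted carbon at unsubstituted carbon path, 2.60 Å, is longer than C3-C6, 2.40 Å. The bond orders are of Wiberg's kind, in the IAO basis, at B3LYP-D3(BJ)/def2-SVP. C4-C9 stands at 15% of its change in bond order at the transition state of the substituted carbon at unsubstituted carbon path, and C3-C6 stands at 20% of its change in bond order. At the transition state of the substituted carbon at unsubstituted carbon path, C3-C6 and C4-C9 are about equally far along.

Turning to the other saddle point, the calculation has C3-C9 at the transition state of the substituted carbon at substituted carbon path, 2.82 Å, is longer than C4-C6, 2.30 Å. C4-C6 stands at 20% of its change in bond order at the transition state of the substituted carbon at substituted carbon path, and C3-C9 stands at 15% of its change in bond order. As for the position on the path, the transition state is early in both paths.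

Setting the two paths side by side, the substituted carbon at substituted carbon path is favoured over the substituted carbon at unsubstituted carbon path, of the paths computed. In numbers, the barrier in electronic energy above the separated molecules at ωB97M-V/def2-TZVP//B3LYP-D3(BJ)/def2-SVP in the gas phase of the substituted carbon at unsubstituted carbon path lies 1.1 kcal/mol above that of the substituted carbon at substituted carbon path. For comparison, the barrier in electronic energy above the separated molecules at B3LYP-D3(BJ)/def2-SVP in the gas phase on the substituted carbon at substituted carbon path, 4.7 kcal/mol, is lower than that on the substituted carbon at unsubstituted carbon path, 6.2 kcal/mol. For the two ring products, the reaction energy in electronic energy between the separate, relaxed molecules of the two sides at ωB97M-V/def2-TZVP//B3LYP-D3(BJ)/def2-SVP in the gas phase on the substituted carbon at substituted carbon path, -107.0 kcal/mol, is higher than that on the substituted carbon at unsubstituted carbon path, -108.5 kcal/mol.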